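Question: for the step `C[C:6]#[N+:2][N-:8]c1ccccc1.C[CH:4]=[CH2:1]>>C[C:6]1=[N:2][N:8](c2ccccc2)[CH2:1][C@H:4]1C`, how high is the barrier and what does the transition state look like?

The forecaster pictured the linear dipole adding across the alkene double bond and closing a five-membered ring. As drawn, from left to right, this step is a 1,3-dipolar cycloaddition of a nitrile imine to an alkene. In the structures, partner A is `C[C:6]#[N+:2][N-:8]c1ccccc1`, which bears N2, C6 and N8, and partner B is `[CH2:1]=[CH:4]C`, which bears C1 and C4. N2 stands between C6 and N8, C6 carries a methyl group and N8 carries the phenyl group. In partner B, C4 bears the methyl group and C1 is the methylene end. Two new bonds form, C6-C4 and N8-C1. The alkene bond C4-C1 drops to a single bond, the C6-N2 triple bond drops to a double bond, and the atoms C6, N2, N8, C1 and C4 make up the five-membered ring of the product.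

The forecaster reasoned that bending the linear dipole would cost little. It expected the terminal nitrogen N8 to carry high-lying electron density. The alkene should offer only a moderate orbital match, and the phenyl group on N8 should temper the reactivity a little by spreading the nitrogen charge. The methyl groups on C6 and C4 should add a small cost at the carbon-carbon end. The forecaster judged that these points together would fix the height of the barrier.

For the geometry, the forecaster reasoned that N8 would be the softer and more diffuse end of the dipole. It expected N8-C1 to be somewhat longer than C6-C4 at the transition state, with C1 unsubstituted. The forecaster reasoned that the step would be strongly exothermic, with two sigma bonds gained. It expected an early transition state, closer to the reactants than to the product, with both forming bonds still long and the dipole only slightly bent.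

The calculation locates a saddle point with a single imaginary frequency of 329i cm-1, and along the path the bonds change in one stage. Its geometry has C6-C4 at 2.30 Å at the transition state. The forecast of 2.30 Å for C6-C4 came out exactly right, which counts as a hit. At the nitrogen end of the ring, the same structure shows N8-C1 at 2.46 Å. The forecast of 2.40 Å for N8-C1 came out 0.06 Å too short, which counts as a hit.

The finished ring has C6-C4 at 1.52 Å at the product end of the path and N8-C1 at 1.46 Å. How far have the bonds come at the saddle point? Bond orders are Wiberg bond orders in the IAO basis and charges are IAO charges, at B3LYP-D3(BJ)/def2-SVP. The two new bonds stand at a C6-C4 bond order of 0.24 at the transition state and an N8-C1 bond order of 0.19. For the bonds already present in the partners, the same structure carries a C6-N2 bond order of 2.11, a C4-C1 bond order of 1.70 and an N2-N8 bond order of 1.37. C6-C4 has covered 24% of the way to its product bond order, and N8-C1 has covered 20% of the way to its product bond order. The two forming bonds have made 22% of their change in bond order on average, with a synchronicity of 0.89 at the transition state. The blind forecast that the transition state would be early holds: the transition state is early.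

For the energies, unless something else is named, barriers are counted from the separated molecules and given in electronic energy with zero-point energy, in the gas phase, at ωB97M-V/def2-TZVP//B3LYP-D3(BJ)/def2-SVP. The frontier orbitals come next, with the HOMO of partner A at -5.4 eV at B3LYP-D3(BJ)/def2-SVP and the HOMO of partner B at -7.0 eV at B3LYP-D3(BJ)/def2-SVP. The empty partners of these orbitals are the LUMO of partner A at -1.0 eV at B3LYP-D3(BJ)/def2-SVP and the LUMO of partner B at 0.4 eV at B3LYP-D3(BJ)/def2-SVP. The gap from the HOMO of partner A to the LUMO of partner B at B3LYP-D3(BJ)/def2-SVP, 5.8 eV, is smaller than the gap from the HOMO of partner B to the LUMO of partner A at B3LYP-D3(BJ)/def2-SVP, 6.1 eV.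

What does it cost to bring the two molecules into shape? The electronic distortion energy of partner A at B3LYP-D3(BJ)/def2-SVP in the gas phase, 10.8 kcal/mol, is larger than that of partner B, 3.5 kcal/mol. Set against this cost stands an electronic interaction energy of -11.0 kcal/mol between the two distorted partners at the transition state at B3LYP-D3(BJ)/def2-SVP in the gas phase. Across the whole step, the calculation arrives at a reaction energy that comes to -63.0 kcal/mol in electronic energy with zero-point energy between the separate, relaxed molecules of the two sides at ωB97M-V/def2-TZVP//B3LYP-D3(BJ)/def2-SVP in the gas phase.

Now the surroundings. At B3LYP-D3(BJ)/def2-SVP, in electronic energy, the SMD (solvation model based on density) continuum model of acetonitrile in place of the gas phase raises the barrier, counted from the separated molecules, by 1.4 kcal/mol. At B3LYP-D3(BJ)/def2-SVP, in electronic energy, the SMD (solvation model based on density) continuum model of toluene in place of the gas phase moves the barrier, counted from the separated molecules, by 1.0 kcal/mol: the two values count as about the same.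

There remains the height of the barrier itself. Level after level on the same structures (the saddle point and the minima on both sides, from B3LYP-D3(BJ)/def2-SVP), the barrier in electronic energy with zero-point energy above the separated molecules in the gas phase reads 4.4 kcal/mol at B3LYP-D3(BJ)/def2-SVP, 2.9 kcal/mol at B3LYP-D3(BJ)/6-31G(d), 7.6 kcal/mol at M06-2X/6-311+G(d,p), 9.7 kcal/mol at M06-2X/def2-TZVP and 7.8 kcal/mol at ωB97M-V/def2-TZVP. The blind forecast of 12.5 kcal/mol for the barrier in electronic energy with zero-point energy above the separated molecules at ωB97M-V/def2-TZVP//B3LYP-D3(BJ)/def2-SVP in the gas phase came out 4.7 kcal/mol too high.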